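Which bonds have to be made and broken in `COC(OC)[CH2:1][CH2:4][N+:5](C)(C)[O-:6]>>COC(OC)[CH:1]=[CH2:4].C[N:5](C)[OH:6]`?

The step drawn here, read from left to right, is a Cope elimination.

On the product side, H1-O6 is a new bond, while H1-C1 and C4-N5 are gone. C1-C4 rises to a double bond.

What is the molecule on the left? It is `COC([CH2:1][CH2:4][N+:5](C)(C)[O-:6])OC`, a single molecule built on a chain of three carbons. The carbon at one end of the chain carries two methoxy groups and one hydrogen. Next to it stands C1, a methylene carbon that holds H1, and C1 is joined to C4, another methylene carbon. N5 is bound to C4, to two methyl groups and to O6. N5 bears a formal positive charge and O6 a formal negative charge, and the molecule as a whole is neutral.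

What stands on the right? There are two separate molecules. The alkene `[CH2:4]=[CH:1]C(OC)OC` holds C1 and C4, with C4 as a methylene end and C1 carrying one hydrogen and the carbon with the two methoxy groups. The other molecule, `C[N:5](C)[OH:6]`, holds N5, O6 and H1. Here N5 carries two methyl groups and O6, O6 carries the former H1, and neither atom has a formal charge.

Where does the atom that receives the hydrogen sit? O6 is bonded to N5 in the same molecule as C1, and no second reactant is drawn. The atom that takes up H1 and the atom that leaves C4 are neighbours.

The comparison is of electronic energies in the gas phase; only the level of the energy changes: the geometries are those of B3LYP-D3(BJ)/def2-SVP; reaction energies are differences between the separate, relaxed molecules of the two sides.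

This step's reaction energy reads 10.8 kcal/mol at B3LYP-D3(BJ)/def2-SVP and 7.4 kcal/mol at B3LYP-D3(BJ)/def2-TZVP, a shift of -3.4 kcal/mol.

Over 61 counted steps of this class, the median shift is -3.0 kcal/mol, with eight of ten between -4.3 kcal/mol and -2.0 kcal/mol; this step is among those counted and lies inside that span.

As to a further step of the class, the estimate of the reaction energy at B3LYP-D3(BJ)/def2-TZVP is the value at B3LYP-D3(BJ)/def2-SVP less 3.0 kcal/mol, usually to within 1.3 kcal/mol, that span's farthest reach from its median; that margin is on the change of level alone.

This step by the rule: 10.8 kcal/mol less 3.0 kcal/mol comes to 7.8 kcal/mol; at B3LYP-D3(BJ)/def2-TZVP the calculation gives 7.4 kcal/mol; the difference, 0.4 kcal/mol, is inside the margin.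

How often such an estimate holds was counted on some computed cases of the class; for further cases it may hold less often.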